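The ring of atoms in which the bonds change is read from the reaction as drawn: `C[N:7]=[N+:5]=[N-:8].CC[C:2]#[C:4]C(=O)OC>>CC[c:2]1[n:7](C)[n:5][n:8][c:4]1C(=O)OC`. The step drawn here, read from left to right, is a 1,3-dipolar cycloaddition of an azide to an alkyne. At the saddle point the reacting atoms form a ring of five: N7, N5 and N8 of the azide, then C4 and C2 of the alkyne, with the two new contacts between the partners closing the circuit.

The azide `C[N:7]=[N+:5]=[N-:8]` is a chain of three nitrogen atoms on a methyl group. N7 carries that methyl group. N5 stands in the middle of the chain and bears the formal positive charge. N8 is the open end of the chain, bears the formal negative charge and carries no group. The alkyne `CC[C:2]#[C:4]C(=O)OC` holds the triple bond C2-C4 in the interior of its carbon chain, and neither of these two carbon atoms bears a hydrogen. C2 carries an ethyl group, attached through its methylene carbon. C4 carries a methyl ester group, attached through its carbonyl carbon.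

Two bonds form, and both run between the partners: N7-C2 forms at one end of the azide chain, and N8-C4 forms at the other. The pairing as drawn puts N7, the nitrogen with the methyl group, on the carbon with the ethyl group, and it puts N8, the bare nitrogen, on the carbon with the ester group. No connection among the five atoms is severed in the drawing. The three connections already present differ in how they are written on the two sides: N7-N5 and N5-N8 are double bonds in the azide, C2-C4 is a triple bond in the alkyne, and all three are ring bonds in the product.

The product `CC[c:2]1[c:4](C(=O)OC)[n:8][n:5][n:7]1C` is a triazole, a five-membered ring of C2, N7, N5, N8 and C4 with its three nitrogen atoms in a row and no formal charges. The methyl group stays on N7 and the ethyl group on C2, so these two groups stand on neighbouring ring atoms. The ester group stays on C4, between which and N7 the ring holds C2 on one side. N5 and N8 carry no group.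

Counted from the complex of the two partners, the energies are electronic, at B3LYP-D3(BJ)/def2-SVP in the gas phase; how far a bond has come is measured by the share made of its change in Wiberg bond order from end to end of the path. The barrier comes to 21.4 kcal/mol, the reaction energy to -71.1 kcal/mol. The saddle point in numbers: N7-C2 2.12 Å (bond order 0.30) and N8-C4 2.25 Å (bond order 0.26). On the mean the two forming bonds have come 22% of their way at the saddle point; the 145 steps of its class computed alike show a median of 22%, eight of ten between 21% and 24%: this step lies at that median. Of these steps the half with a reaction energy of -66.6 kcal/mol or under has its saddle points at a median of 21%, the other half at 22%: in this class the two halves do not part clearly; this step is of the more downhill half. Three classes, computed alike and ordered by their median reaction energies, each with that median and, behind it, the median of how far the bonds have come at its saddle points: this step's class, 145 steps: -66.6 kcal/mol, 22%; a 1,3-dipolar cycloaddition of an azimine to an alkene, 45 steps: -26.9 kcal/mol, 39%; a loss of dihydrogen from a five-membered ring (a 1,4-elimination across the ring), 128 steps: +10.1 kcal/mol, 47%.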